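Let us put the step on the board, left side and right side: `Brc1ccc([C:3]2=[CH:1][CH2:5]O[CH2:9]2)cc1>>Brc1ccc(-[c:3]2[cH:1][cH:5]o[cH:9]2)cc1.[H][H]`.

The forecaster pictured a single concerted event at the two saturated ring carbons.

Let us read the drawing alongside that thought. The ring on the left has five atoms. Going round it we meet C3, C1, C5, the oxygen and C9. The drawn double bond joins C3 and C1, and C3 carries the bromophenyl group. C5 and C9 both stand next to the oxygen, C5 carries H5 and C9 carries H9. Two bonds break, H5-C5 and C9-H9, and one forms, H5-H9. C5-C1 and C3-C9 each rise to a double bond, and C1-C3 drops to a single bond.

As drawn, from left to right, this step is a loss of dihydrogen from a five-membered ring (a 1,4-elimination across the ring).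

Now we follow the forecaster's line of thought on the board. The forecaster reasoned that H5-C5 and C9-H9 would break in one motion and that H5-H9 would form with them. The forecaster reasoned that the two electrons left behind would join the existing double bond between C3 and C1. It thought of the whole as a six-electron cyclic transition state, the reverse of adding dihydrogen across the ends of a diene. The forecaster argued that two strong bonds to carbon would have to stretch to pay for one bond between the hydrogens, which it mistook for a weak bond; the bond in dihydrogen is in fact stronger than either of these bonds to carbon. A ring with oxygen in it should give less driving force than a benzene ring would. The forecaster expected that balance of cost and driving force to fix the barrier. At the saddle point the forecaster expected both bonds to carbon to be stretched well beyond their normal length. The two hydrogens should by then have closed to a clearly bonding distance, still longer than in free dihydrogen. The forecaster concluded that the transition state would be central, with breaking and making about equally advanced.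

Now we turn to the calculation and take the distances one at a time, beginning with the pair of hydrogens. The dihydrogen that leaves has an H5-H9 distance of 0.76 Å at the product end of the path. Back along the path the calculation has an H5-H9 distance of 1.06 Å at the transition state. The forecast of 0.98 Å for H5-H9 came out 0.08 Å too short, which counts as a hit.

Next we write up the bond that holds H5 to its ring carbon. It starts with an H5-C5 distance of 1.11 Å at the reactant end of the path. The optimised saddle structure has an H5-C5 distance of 1.52 Å at the transition state. The forecast of 1.48 Å for H5-C5 came out 0.04 Å too short, which counts as a hit.

We move across the ring oxygen to the other carbon, which starts with a C9-H9 distance of 1.11 Å at the reactant end of the path. H5-C5 at the transition state, 1.52 Å, and C9-H9, 1.50 Å, are about the same.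

Distances alone leave one question open on the board. How far has each bond come? By bond order is meant the Wiberg bond order in the IAO basis, by charge the IAO charge, at B3LYP-D3(BJ)/def2-SVP.

We begin with the three bonds that involve the hydrogens, and the calculation has H5-H9 with a bond order of 0.42 at the transition state, H5-C5 with a bond order of 0.45 and C9-H9 with a bond order of 0.47. Then we go round the ring carbons, where we read C5-C1 with a bond order of 1.26, C3-C9 with a bond order of 1.20 and C1-C3 with a bond order of 1.55.

Let us turn those values into progress, taking the new bond on its own. H5-H9 has covered 42% of the way to its product bond order. The two bonds that break go on the next line of the board. H5-C5 has covered 51% of the way to its product bond order, and C9-H9 has covered 50% of the way to its product bond order. The bond order of H5-C5 at the transition state, 0.45, and that of C9-H9, 0.47, are about the same. At the transition state, H5-C5 and C9-H9 are about equally far along. Following the whole path gives us two further facts. Along the path H5-C5 and C9-H9 change together, and along the path the bonds change in one stage. On average the three forming and breaking bonds stand at 48% of their change in bond order at the transition state. The blind forecast that the transition state would be central holds: the saddle point is central.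

The charges deserve a column of their own, each atom read at both places. For the first departing hydrogen we write a charge of 0.13 e on H5 at the reactant end of the path beside a charge of 0.00 e on H5 at the transition state. Its partner has a charge of 0.12 e on H9 at the reactant end of the path beside a charge of 0.01 e on H9 at the transition state. The carbon that gives up H5 has a charge of -0.03 e on C5 at the reactant end of the path beside a charge of 0.02 e on C5 at the transition state. The carbon across the oxygen has a charge of -0.03 e on C9 at the reactant end of the path beside a charge of 0.01 e on C9 at the transition state.

That leaves the energies, and we should fix our convention on the board before writing any of them down. What follows is enthalpy at ωB97M-V/def2-TZVP on geometries from B3LYP-D3(BJ)/def2-SVP in the gas phase wherever nothing else is named, with each barrier counted from the reactant at its lowest located minimum.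

We start with the two ends of the step, for which the calculation has a reaction energy in enthalpy between the separate, relaxed molecules of the two sides at ωB97M-V/def2-TZVP//B3LYP-D3(BJ)/def2-SVP in the gas phase that comes to 8.7 kcal/mol.

Then we ask what a surrounding medium does, taking one polar and one apolar case. Going from the gas phase to the SMD (solvation model based on density) continuum model of acetonitrile at B3LYP-D3(BJ)/def2-SVP, in electronic energy, moves the barrier, counted from the reactant at its lowest located minimum, by 0.3 kcal/mol, which counts as about the same. Going from the gas phase to the SMD (solvation model based on density) continuum model of toluene at B3LYP-D3(BJ)/def2-SVP, in electronic energy, moves the barrier, counted from the reactant at its lowest located minimum, by 0.4 kcal/mol, which counts as about the same.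

Finally we come to the barrier itself, written out method by method. With the saddle point and the minima on both sides kept as optimised at B3LYP-D3(BJ)/def2-SVP, the barrier in enthalpy above the reactant at its lowest located minimum in the gas phase comes to 46.4 kcal/mol at B3LYP-D3(BJ)/def2-SVP, 50.8 kcal/mol at B3LYP/6-31G(d), 47.9 kcal/mol at B3LYP-D3(BJ)/def2-TZVP, 46.3 kcal/mol at PBE0-D3(BJ)/def2-TZVP and 49.0 kcal/mol at ωB97M-V/def2-TZVP. The blind forecast of 48.0 kcal/mol for the barrier in enthalpy above the reactant at its lowest located minimum at ωB97M-V/def2-TZVP//B3LYP-D3(BJ)/def2-SVP in the gas phase came out 1.0 kcal/mol too low, which counts as a hit.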